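Notes to self, ketene plus cyclobutene. In the ketene `O=[C:8]=[CH:1]Br`, C1 carries a bromine and one hydrogen and is double-bonded to C8. C8 carries no hydrogen: its other double bond goes to the oxygen. In the alkene `C1C[CH:5]=[CH:4]1`, the double bond joins C4 and C5, each with one hydrogen, and each of these two carbons has a methylene group as its neighbour in the ring. That ring has four members, two alkene carbons and two methylene carbons. Neither C4 nor C5 bears a substituent outside the ring, and in the alkene as drawn, the labels are all that tell C4 from C5.

The whole step as drawn: `O=[C:8]=[CH:1]Br.C1C[CH:5]=[CH:4]1>>O=[C:8]1[C@H:1](Br)[C@@H:5]2CC[C@H:4]12`. As drawn, from left to right, this step is a [2+2] cycloaddition of a ketene with an alkene to a cyclobutanone.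

Two molecules become one, and every atom of both stays in the product. Two bonds form: C1-C5 and C8-C4. The carbon with the bromine therefore bonds to C5, and the carbon with the oxygen bonds to C4. C1-C8 drops to a single bond, and C4-C5 drops to a single bond. No bond breaks. The carbon-oxygen double bond at C8 stays as drawn.

New in the product is another four-membered ring, made of C1, C5, C4 and C8, which shares the C4-C5 bond with the ring of the alkene. C1 now bears the bromine, its hydrogen, C8 and C5. C8 is a ketone carbon bonded to C1 and C4. The product is drawn with fixed stereocentres at C1, C4 and C5.

In this class two molecules meet at the saddle point; level, geometries and harmonic frequencies: B3LYP-D3(BJ)/def2-SVP, gas phase; both barriers count from the separated molecules. The energy that vibrations keep at absolute zero, the zero-point energy, differs between starting point and saddle point: that difference is added. This reaction's barrier: 21.7 kcal/mol in electronic energy, 22.9 kcal/mol with zero-point energy; the correction is +1.2 kcal/mol. 86 reactions counted for the class: a median correction of +1.4 kcal/mol, four in five between +0.9 kcal/mol and +1.9 kcal/mol. What to try on a further reaction of the class: add 1.4 kcal/mol, allow a margin of 0.5 kcal/mol; at least four cases in five stayed inside that. Here: 23.1 kcal/mol by the sum, 22.9 kcal/mol by the calculation: 0.2 kcal/mol apart, inside the margin.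

How often such an estimate holds was counted on some computed cases of the class; for further cases it may hold less often.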